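What happens, bond by bond, in the step `N#C/[CH:1]=[CH:6]/[CH:3]=[CH2:8].CC[CH:5]=[S:9]>>CC[C@@H:5]1[CH2:8][CH:3]=[CH:6][C@H:1](C#N)[S:9]1`, and how high is its barrier?

The ring in which the bonds change has six atoms; read around it, they are C1, C6, C3, C8, C5 and S9. The step drawn here, read from left to right, is a hetero-Diels-Alder reaction of a diene with a thiocarbonyl compound. Partner A is `[CH2:8]=[CH:3]/[CH:6]=[CH:1]/C#N`, which bears C1, C3, C6 and C8, and partner B is `CC[CH:5]=[S:9]`, which bears C5 and S9.

Two bonds form: C8-C5 and C1-S9. C3-C6 rises to a double bond. C8-C3 drops to a single bond. C6-C1 drops to a single bond. C5-S9 drops to a single bond. The cyano group sits on C1, one end of the four-carbon chain, and C8, the other end, is a methylene end. The ethyl group sits on C5, and S9 is bonded to C5 alone. In the product, C1 and C5 are the two ring carbons bonded to sulfur, and each is a stereocentre as drawn.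

This leaves four questions. How long are the new bonds at the transition state, and how far has each come? Where does that point lie between reactant and product? Which partner gives electrons? How high is the barrier, and where does the step end?

The optimised saddle point is endo, with the ethyl group as reference group, and has lengths of 2.20 Å for C8-C5 and 2.64 Å for C1-S9 at the transition state. The new bonds end up with a C8-C5 distance of 1.53 Å at the product end of the path and a C1-S9 distance of 1.84 Å.

For the progress of the bonds, by bond order is meant the Wiberg bond order in the IAO basis, by charge the IAO charge, at B3LYP-D3(BJ)/def2-SVP. The saddle point carries a C8-C5 bond order of 0.37 at the transition state and a C1-S9 bond order of 0.26. C8-C5 has covered 36% of the way to its product bond order, and C1-S9 has covered 26% of the way to its product bond order. Among the bonds of the old framework, the calculation has a C3-C6 bond order of 1.34 and a C5-S9 bond order of 1.53. The two forming bonds have made 31% of their change in bond order on average, and the transition state is early. The path has a single stage.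

Now the electrons. For the frontier orbitals of the separate partners, the gap from the HOMO of partner B to the LUMO of partner A at B3LYP-D3(BJ)/def2-SVP, 3.6 eV, is smaller than the gap from the HOMO of partner A to the LUMO of partner B at B3LYP-D3(BJ)/def2-SVP, 5.0 eV. For the flow of charge, partner A has given up 0.08 e of charge at the transition state, and partner B has taken up 0.08 e of charge at the transition state.

Last come the energies. Here, unless the sentence names something else, read every energy as free energy (harmonic, 1 atm) at ωB97M-V/def2-TZVP on geometries from B3LYP-D3(BJ)/def2-SVP in the gas phase and every barrier as measured from the separated molecules. In the calculation, the step has to pass a 27.1 kcal/mol barrier in free energy (harmonic, 1 atm) above the separated molecules at ωB97M-V/def2-TZVP//B3LYP-D3(BJ)/def2-SVP in the gas phase. The step closes with a reaction energy that comes to -20.2 kcal/mol in free energy (harmonic, 1 atm) between the separate, relaxed molecules of the two sides at ωB97M-V/def2-TZVP//B3LYP-D3(BJ)/def2-SVP in the gas phase.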